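Which bonds change when this small ring with a furan on it opens, and how high is the barrier?

Good question; let us read the groups off the drawing and take the bonds from there: `C[C:2]1=[CH:4][C:7](=O)[C@@H:8]1c1ccco1>>C/[C:2]([CH:4]=[C:7]=O)=[CH:8]/c1ccco1`. In the reactant, C2 carries a methyl group and C4 carries a hydrogen, and these two atoms share the carbon-carbon double bond of the ring. C7 carries the ketone oxygen and is bonded to C4 and C8. C8 carries a hydrogen and a furan ring, attached through the furan carbon next to the furan oxygen, and it is the one stereocentre of the reactant. C2, C4, C7 and C8 make up a four-membered ring.

As drawn, from left to right, this step is an electrocyclic ring opening of a cyclobutenone to a vinylketene.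

Four bonds change, and we can take them in turn. C7-C8 breaks. This single bond is what closes the ring, and once it is gone, the four carbons form an open chain running from C8 through C2 and C4 to C7. The other three changes are changes of order between atoms that are already neighbours. C7-C4 rises to a double bond, and C7 keeps its oxygen, which gives C7 two double bonds, one to C4 and one to oxygen: this is the ketene end of the product. C2-C8 rises to a double bond, which joins the carbon bearing the methyl group to the carbon bearing the furan ring and a hydrogen. C4-C2 drops to a single bond, and this is the link between the new alkene and the ketene. The stereocentre drawn at C8 is gone in the product. Reactant and product hold the same atoms, and the furan ring and the methyl group keep all their own bonds as drawn.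

In this class one molecule passes through the saddle point; level, geometries and harmonic frequencies: B3LYP-D3(BJ)/def2-SVP, gas phase; both barriers count from the minimum at the reactant end of the path. Zero-point energy is what a molecule's vibrations keep at absolute zero; a barrier takes in its change from starting point to saddle point. 25.6 kcal/mol in electronic energy, 23.7 kcal/mol with zero-point energy: a correction of -1.9 kcal/mol. 96 reactions of the class are counted: their median correction is -1.6 kcal/mol, and four of five run from -1.8 kcal/mol to -1.4 kcal/mol. Among these reactions a correction of -1.6 kcal/mol brought the electronic barrier to the one with zero-point energy, within a margin of 0.2 kcal/mol, in at least four cases in five. What the median correction gives here, 24.0 kcal/mol, misses the computed 23.7 kcal/mol by 0.3 kcal/mol: outside the margin.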